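A: Here is the step: `n1c2cc(OC)ccc2sc1NC(C[N:2]1CCCNCC1)=O.[Cl:8][CH2:6]C(=O)NC>>CNC(=O)[CH2:6][N@@+:2]1(CC(=O)Nc2nc3cc(OC)ccc3s2)CCCNCC1.[Cl-:8]`. The forecaster thought at once that separating the developing charges would be costly. It pictured an ammonium ion paired with a chloride ion on the product side.

B: What kind of step is it?

A: The drawing shows an SN2 attack on an alkyl halide by a tertiary amine.

B: And the structures? The substrate has a seven-membered ring with two nitrogens, and the chloroacetamide carries its chlorine on a methylene group next to an amide. What was supposed to help the barrier, and what was supposed to hurt it?

A: The forecaster reasoned that the neighbouring amide carbonyl would activate C6. That should bring the barrier down compared with a simple alkyl chloride. It expected the tertiary nitrogen N2 to cost some energy through its ring and its branch. It also thought the nearby amide group would lower the basicity of N2 a little.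

B: Was anything expected to help more than the carbonyl?

A: The forecaster argued that the largest help would come from amide hydrogens cradling the departing chloride. It judged that some of that contact would exist in the reactants too, so the gain should be only partial.

B: What geometry was it expecting?

A: It expected a clearly stretched carbon-chlorine bond. It also expected the forming N2-C6 bond to be longer than its final length.

B: Now the calculation. What is behind its numbers?

A: The neural network potential OrbMol v2 provided both energies and geometries. Gas-phase free energy (low modes treated after Grimme, 298 K, 1 atm) is meant, counted from the partners' complex, save where noted.

B: How high does the barrier lie?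

A: For this step the computation gives a barrier that comes to 40.5 kcal/mol. The blind guess of 24.0 kcal/mol for the barrier was 16.5 kcal/mol too low. The path began from one starting conformer.

B: Now N2-C6, the bond that forms.

A: GFN2-xTB supplied charges and Wiberg bond orders. The product has an N2-C6 distance of 1.51 Å in the path's last minimum. The saddle point carries a bond order of 0.41 for N2-C6 in the transition state, with N2-C6 measuring 1.99 Å at the transition state. The forecast of 2.00 Å for N2-C6 ended up 0.01 Å too long.

B: And C6-Cl8, the bond that breaks?

A: The reactants have C6-Cl8 of length 1.79 Å at the start of the path. The optimised saddle point shows a bond order of 0.45 for C6-Cl8 at the saddle point, with a C6-Cl8 length of 2.38 Å in the transition structure. The guess of 2.38 Å for C6-Cl8 came out right to the printed digit. The potential mimics ωB97M-V/def2-TZVPD.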